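`C1C[C:3](=[CH2:5])[C:9]1=[CH2:4].Clc1ccccc1[CH:6]=[O:1]`

C6 is an aldehyde carbon: it is doubly bonded to O1, carries one hydrogen, and is joined to a benzene ring that has a chlorine on the carbon next to the point of attachment. The other partner offers two methylene ends, C4 and C5. C4 is doubly bonded to C9 and C5 to C3, and C9 and C3 are neighbouring members of a four-membered ring whose other two members are methylene groups. The step as drawn is `C1C[C:3](=[CH2:5])[C:9]1=[CH2:4].Clc1ccccc1[CH:6]=[O:1]>>Clc1ccccc1[C@@H:6]1[CH2:4][C:9]2=[C:3](CC2)[CH2:5][O:1]1`. The step drawn here, read from left to right, is a hetero-Diels-Alder reaction of a diene with a heterodienophile. Two bonds form, C4-C6 and C5-O1, and in the product a six-membered ring closes through O1, C6, C4, C9, C3 and C5. C9-C3 rises to a double bond; C4-C9, C3-C5 and C6-O1 each drop to a single bond. The four-membered ring remains in the product, fused to the new ring at C9-C3.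

The saddle point of this step, in which the reacting atoms form a ring of six atoms and the shape is exo, was optimised at B3LYP-D3(BJ)/def2-SVP, as were the minima on both sides. Each other level discussed here is a single point on those structures. How far does the barrier of this one saddle point differ from level to level? Which way does each shift go, and what of the reaction energy?

Unless something else is named, barriers are counted from the separated molecules and given in electronic energy, in the gas phase, at B3LYP-D3(BJ)/def2-SVP. A change of basis set comes first. With B3LYP-D3(BJ)/def2-SVP as the reference, B3LYP-D3(BJ)/6-31G(d)//B3LYP-D3(BJ)/def2-SVP moves the barrier, counted from the separated molecules, by no more than 0.5 kcal/mol, in electronic energy in the gas phase: the two values count as about the same. The next case is a second functional on that same basis set. With B3LYP-D3(BJ)/def2-SVP as the reference, M06-2X/6-31G(d)//B3LYP-D3(BJ)/def2-SVP gives a barrier, counted from the separated molecules, that is 1.5 kcal/mol higher, in electronic energy in the gas phase. That second functional then takes the remaining basis set. With B3LYP-D3(BJ)/def2-SVP as the reference, M06-2X/def2-TZVP//B3LYP-D3(BJ)/def2-SVP gives a barrier, counted from the separated molecules, that is 4.6 kcal/mol higher, in electronic energy in the gas phase. The last case is a third functional, on the basis set of the optimisation. With B3LYP-D3(BJ)/def2-SVP as the reference, PBE0-D3(BJ)/def2-SVP//B3LYP-D3(BJ)/def2-SVP gives a barrier, counted from the separated molecules, that is 2.6 kcal/mol lower, in electronic energy in the gas phase.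

What, then, are the barriers themselves, level by level? One set of structures, the saddle point and the minima on both sides as optimised at B3LYP-D3(BJ)/def2-SVP, gives a barrier in electronic energy above the separated molecules in the gas phase of 19.6 kcal/mol at B3LYP-D3(BJ)/def2-SVP, 19.1 kcal/mol at B3LYP-D3(BJ)/6-31G(d), 21.1 kcal/mol at M06-2X/6-31G(d), 24.2 kcal/mol at M06-2X/def2-TZVP and 17.0 kcal/mol at PBE0-D3(BJ)/def2-SVP.

The far end of the path remains, with the product set against the two starting molecules, and the levels are taken in the same order. The series opens with a reaction energy that comes to -20.2 kcal/mol between the separate, relaxed molecules of the two sides, in electronic energy at B3LYP-D3(BJ)/def2-SVP in the gas phase. Then comes a reaction energy that comes to -19.8 kcal/mol between the separate, relaxed molecules of the two sides, in electronic energy at B3LYP-D3(BJ)/6-31G(d)//B3LYP-D3(BJ)/def2-SVP in the gas phase. The third entry is a reaction energy that comes to -27.8 kcal/mol between the separate, relaxed molecules of the two sides, in electronic energy at M06-2X/6-31G(d)//B3LYP-D3(BJ)/def2-SVP in the gas phase. After that the calculation has a reaction energy that comes to -23.3 kcal/mol between the separate, relaxed molecules of the two sides, in electronic energy at M06-2X/def2-TZVP//B3LYP-D3(BJ)/def2-SVP in the gas phase. The series closes with a reaction energy that comes to -29.6 kcal/mol between the separate, relaxed molecules of the two sides, in electronic energy at PBE0-D3(BJ)/def2-SVP//B3LYP-D3(BJ)/def2-SVP in the gas phase.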